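Notes to self on one ring-closing step, forecast against calculation. The forecaster could see the two drawn structures, the list of bonds that change, the level and the medium. It could see no energy, no geometry and no bond order from the calculation.

The structures first. The reactant is `[H]/[N:1]=[C:3]1/N=C[C-:6]=[O+:8]1`, a ring of five atoms in which O8 is bonded to both C3 and C6. C6 is drawn with a formal negative charge and O8 with a formal positive one. C3 carries the exocyclic imine nitrogen N1, which bears a hydrogen. The product is `C1=N[C:3]23[C:6]1([NH:1]2)[O:8]3`. Two new bonds appear: C3-C6 forms and C6-N1 forms. In the drawing C3-N1 drops to a single bond and C6-O8 drops to a single bond. Counting rings in the product: C3, C6 and O8 make one ring of three atoms, C3, C6 and N1 make another, and the rest of the old ring now closes over C3-C6 as a ring of four atoms. All three rings share the C3-C6 edge.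

Now the forecast. The forecaster pictured C6 as a carbene-like centre supported by its oxygen neighbour. It reasoned that this centre would add across the carbon-nitrogen double bond and give an aziridine. The forecaster judged that a product of three small rings fused on one edge should lie above the reactant in energy. From that it expected a late transition state, one that would look like the product. The forecaster thought that the two carbons, already neighbours across O8, would have to pull in while the angle at O8 collapses, and it expected that contact to be fairly advanced at the saddle point. It expected the contact from C6 to N1 to start out longer and to remain the longer one at the transition state. On the barrier, the forecaster reasoned that folding a conjugated ring and giving up the oxygen support should cost a lot. It also thought that the pairing of carbene and imine would keep the cost below that of a plain thermal ring contraction.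

Then the calculation. The path runs in one stage, and the reacting atoms at the saddle point form a ring of three. The calculation gives C3-C6 at 1.68 Å and C6-N1 at 1.94 Å at the transition state. For reference, the calculation has C3-C6 at 1.58 Å at the product end of the path and C6-N1 at 1.47 Å. The saddle point carries a single imaginary frequency of 419i cm-1. Within that mode, C6-N1 makes up 90% of the stretching of the two forming bonds in the imaginary mode.

A convention for the next numbers: by bond order is meant the Wiberg bond order in the IAO basis, by charge the IAO charge, at B3LYP-D3(BJ)/def2-SVP. In the calculation, the bond order of C3-C6 at the transition state, 0.52, and that of C6-N1, 0.51, are about the same. As for progress, C3-C6 has covered 66% of the way to its product bond order at the transition state, and C6-N1 has covered 47% of the way to its product bond order. Averaged, on average the two forming bonds stand at 57% of their change in bond order. The two bonds that were double in the drawing come out with a bond order of 1.39 for C3-N1 and a bond order of 0.95 for C6-O8.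

Energies need their own convention: the level is ωB97M-V/def2-TZVP//B3LYP-D3(BJ)/def2-SVP in the gas phase and the energies are given in electronic energy, unless something else is named; a barrier is counted from the minimum at the reactant end of the path. The calculation gives a barrier of 68.0 kcal/mol in electronic energy above the minimum at the reactant end of the path at ωB97M-V/def2-TZVP//B3LYP-D3(BJ)/def2-SVP in the gas phase. The product side comes with a reaction energy of 60.8 kcal/mol in electronic energy between the minima at the two ends of the path at ωB97M-V/def2-TZVP//B3LYP-D3(BJ)/def2-SVP in the gas phase. As a check across functionals, on this one geometry the barrier in electronic energy above the minimum at the reactant end of the path in the gas phase comes to 74.4 kcal/mol at B3LYP-D3(BJ)/def2-SVP, 66.0 kcal/mol at M06-2X/def2-TZVP and 68.0 kcal/mol at ωB97M-V/def2-TZVP.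

Verdicts, item by item. On the carbon-carbon contact: the blind forecast of 1.85 Å for C3-C6 at the transition state came out 0.17 Å too long. On the carbon-nitrogen contact: the forecast of 2.05 Å for C6-N1 came out 0.11 Å too long, which counts as a hit. On where the saddle point sits: the blind forecast that the transition state would be late does not hold: the transition state is central. On the energy: the blind forecast of 38.0 kcal/mol for the barrier in electronic energy above the minimum at the reactant end of the path at ωB97M-V/def2-TZVP//B3LYP-D3(BJ)/def2-SVP in the gas phase came out 30.0 kcal/mol too low.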